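The bonds to be made and broken are read from the labelled reaction `C1C[N+:8]([O-:1])=[CH:7]C1.Fc1ccc([C:3](c2ccccc2)=[S:5])cc1>>Fc1ccc([C@:3]2(c3ccccc3)[O:1][N:8]3CCC[C@H:7]3[S:5]2)cc1`. The step drawn here, read from left to right, is a 1,3-dipolar cycloaddition of a nitrone to a thiocarbonyl group. The other way round in which these two partners could join is not computed here, so this calculation says nothing on which way round is preferred. C7-S5 and O1-C3 are the two new bonds on the product side. C7-N8 drops to a single bond, and S5-C3 drops to a single bond.

On the left stands the nitrone `C1C[N+:8]([O-:1])=[CH:7]C1`. Its ring has five atoms, three of them methylene carbons. N8 carries a formal positive charge, and O1, bonded to it, carries a formal negative charge. C7 is doubly bonded to N8, bears one hydrogen and has its remaining bond to a methylene group of the ring. The other molecule, `Fc1ccc([C:3](c2ccccc2)=[S:5])cc1`, holds the thiocarbonyl group: S5 is doubly bonded to C3, and C3 bears a phenyl ring and a phenyl ring with fluorine in the para position.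

On the right stands the single product `Fc1ccc([C@:3]2(c3ccccc3)[O:1][N:8]3CCC[C@H:7]3[S:5]2)cc1`. It is bicyclic, with two five-membered rings sharing one bond. That shared bond is C7-N8. In the new ring, S5 links C3 to C7, and O1 links C3 to N8. C3 carries O1, S5 and both aromatic rings, while C7 carries S5, N8, one hydrogen and a methylene group. The formal charges on N8 and O1 are absent in the product. C3 and C7 are both drawn as stereocentres with a defined configuration.

The energies are electronic, in the gas phase; by reaction energy is meant the difference between the separate, relaxed molecules of the two sides; only the level of the energy changes: the geometries are those of B3LYP-D3(BJ)/def2-SVP. At B3LYP/def2-SVP this step's reaction energy is -8.6 kcal/mol; at B3LYP-D3(BJ)/def2-SVP it is -19.4 kcal/mol, a shift of -10.8 kcal/mol. Within the class, over 40 counted steps, the median shift is -7.9 kcal/mol and eight of ten fall between -9.8 kcal/mol and -6.5 kcal/mol; this step, not one of those counted, lies under that span. Given a further step of the class, the estimate of the reaction energy at B3LYP-D3(BJ)/def2-SVP is the value at B3LYP/def2-SVP less 7.9 kcal/mol, with a margin of 1.9 kcal/mol, as far as that span reaches from the median; that margin is on the change of level alone. This step by the rule: -8.6 kcal/mol less 7.9 kcal/mol comes to -16.5 kcal/mol, where B3LYP-D3(BJ)/def2-SVP gives -19.4 kcal/mol; 2.9 kcal/mol apart, outside the margin.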